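In `N[CH:8]([C:6](=O)C[CH:9]=[O:7])[NH2:3]>>[H]/[N:3]=[CH:8]/N.O=[C:6]1C[CH:9]1[OH:7]`, C6-C9 and O7-H3 have to be made, and C8-C6 and N3-H3 have to be broken. What changes in this step is this: a carbon-carbon bond forms, a hydrogen-oxygen bond forms, a carbon-carbon bond breaks, a hydrogen-nitrogen bond breaks, a carbon-nitrogen single bond becomes a double bond and a carbon-oxygen double bond becomes a single bond; the class of this step holds steps that start from one molecule, taken from a public data set and computed anew, that share one pattern of such changes with it. In the steps of one class the same bonds change and the same ones share an atom; the members have at most 10 non-hydrogen atoms. The reactant is one open chain of four carbons. C8 stands at one end and bears one hydrogen and two amino groups, that of N3 and an unlabelled one. Its neighbour C6 is a ketone carbon, whose oxygen carries no label. A methylene group links C6 to C9, the aldehyde carbon at the other end of the chain, and O7 is the aldehyde oxygen. C9 bears one hydrogen, and the methylene carbon bears two. H3 is one of the two hydrogens on N3. The reacting atoms C8, C6, C9, O7, H3 and N3 form a ring of six atoms at the saddle point. C8-N3 rises to a double bond and C9-O7 drops to a single bond. One product, `[H]/[N:3]=[CH:8]/N`, is formamidine, and N3 in it bears one hydrogen. The other, `O=[C:6]1C[CH:9]1[OH:7]`, is a cyclopropanone: its new three-membered ring holds C6, C9 and the methylene carbon, and C9 bears a hydroxy group made of O7 and the former H3. One level throughout, B3LYP-D3(BJ)/def2-SVP, gas phase, geometries and harmonic frequencies included; in this class one molecule passes through the saddle point; each barrier is taken from the minimum at the reactant end of the path. A barrier with zero-point energy is the electronic barrier plus the change in the energy that vibrations retain at absolute zero. -2.7 kcal/mol: that is the correction of this step, whose barrier is 56.5 kcal/mol in electronic energy and 53.8 kcal/mol with zero-point energy. -3.3 kcal/mol is the median correction over 53 of the class's steps, and -4.6 kcal/mol to -1.9 kcal/mol holds four in five of them; the step told here lies inside that range. The rule to carry over: electronic barrier less 3.3 kcal/mol gives the barrier with zero-point energy, within 1.4 kcal/mol for at least four in five counted steps. The rule's answer for this step is 53.2 kcal/mol, the calculated barrier 53.8 kcal/mol; they part by 0.6 kcal/mol: inside the margin. B3LYP-D3(BJ)/def2-SVP puts this step's electronic barrier too low: on the same geometries ωB97M-V/def2-TZVP gives 64.5 kcal/mol.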